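Let us read the reactant as drawn, `CN(C)[C:3](=[CH2:9])[O:4][CH2:6]/[CH:2]=[CH:5]/C#N`. C3 carries a dimethylamino group, the terminal methylene C9 through a double bond, and the oxygen O4. O4 is tied to the methylene C6, C6 to C2, and C2 is doubly bonded to C5, which bears the cyano group. Counting along the chain, we go C9, C3, O4, C6, C2, C5: six atoms, with a double bond at each end and the oxygen in between.

Now the product, `CN(C)[C:3]([CH2:9][C@H:5](C#N)[CH:2]=[CH2:6])=[O:4]`. C9-C5 is the new bond, and O4-C6 breaks. C3-O4 rises to a double bond, giving the carbonyl of a dimethylamide group, and C6-C2 rises to a double bond, giving a vinyl end. C9-C3 drops to a single bond, and C2-C5 drops to a single bond as well. C5 now holds four different neighbours and is a stereocentre, with the cyano group still on it.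

At the saddle point the reacting atoms form a ring of six atoms, in the boat shape. The saddle point and the minima on both sides are optimised at B3LYP-D3(BJ)/def2-SVP in the gas phase, and every other level enters as a single point on those structures.

What do we want to know? How high is the barrier at the geometry's own level? What does each of the other levels make of the same step? And which way, and by how much, does each differ from the geometry's own level?

Before any energy goes on the board, we fix the convention: barriers are counted from the reactant at its lowest located minimum; unless something else is named they are given in electronic energy, in the gas phase, at B3LYP-D3(BJ)/def2-SVP.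

For the barriers we take the levels one name after the other: with the saddle point and the minima on both sides kept as optimised at B3LYP-D3(BJ)/def2-SVP, the barrier in electronic energy above the reactant at its lowest located minimum in the gas phase comes to 21.4 kcal/mol at B3LYP-D3(BJ)/def2-SVP, 24.7 kcal/mol at B3LYP/6-31G(d), 19.7 kcal/mol at B3LYP-D3(BJ)/6-31G(d) and 28.1 kcal/mol at M06-2X/6-31G(d).

The reaction energies come next, in the same order. At the geometry's own level we write down a reaction energy of -29.9 kcal/mol in electronic energy between the separate, relaxed molecules of the two sides at B3LYP-D3(BJ)/def2-SVP in the gas phase. Beside it goes a reaction energy of -29.5 kcal/mol in electronic energy between the separate, relaxed molecules of the two sides at B3LYP/6-31G(d)//B3LYP-D3(BJ)/def2-SVP in the gas phase. Then comes a reaction energy of -31.0 kcal/mol in electronic energy between the separate, relaxed molecules of the two sides at B3LYP-D3(BJ)/6-31G(d)//B3LYP-D3(BJ)/def2-SVP in the gas phase. The fourth entry is a reaction energy of -30.6 kcal/mol in electronic energy between the separate, relaxed molecules of the two sides at M06-2X/6-31G(d)//B3LYP-D3(BJ)/def2-SVP in the gas phase.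

Now the shifts of the barrier. Set against B3LYP-D3(BJ)/def2-SVP, B3LYP/6-31G(d)//B3LYP-D3(BJ)/def2-SVP raises the barrier, counted from the reactant at its lowest located minimum, by 3.3 kcal/mol, both in electronic energy in the gas phase. Set against B3LYP-D3(BJ)/def2-SVP, B3LYP-D3(BJ)/6-31G(d)//B3LYP-D3(BJ)/def2-SVP lowers the barrier, counted from the reactant at its lowest located minimum, by 1.7 kcal/mol, both in electronic energy in the gas phase. Set against B3LYP-D3(BJ)/def2-SVP, M06-2X/6-31G(d)//B3LYP-D3(BJ)/def2-SVP raises the barrier, counted from the reactant at its lowest located minimum, by 6.7 kcal/mol, both in electronic energy in the gas phase.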